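The trifluoromethyl member: `FC(F)(F)C[C:5]1([Cl:9])[N:1]=[N:4]1>>FC(F)(F)C[C:5][Cl:9].[N:1]#[N:4]`. The methyl member: `CC[C:5]1([Cl:9])[N:1]=[N:4]1>>CC[C:5][Cl:9].[N:1]#[N:4]`. The two reactions shown share their class: either one, taken from left to right as drawn, is a loss of dinitrogen from a diazirine to a carbene.

Both reactions have one molecule on the left-hand side, a diazirine with a three-membered ring, and two molecules on the right-hand side. The ring consists of C5, N1 and N4, with N1 and N4 doubly bonded to each other; C5 also bears Cl9 and a methylene carbon. On the right-hand side stand the carbene, with C5 bonded to Cl9 and to that methylene carbon, and dinitrogen, made up of N1 and N4. C5-N1 and C5-N4 are gone, and N1-N4 is drawn as a triple bond. The one group that is changed stands at the end of the chain: the trifluoromethyl member carries a trifluoromethyl group there, the methyl member a methyl group. On each side this group is bonded to the methylene carbon, which stands between it and C5.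

Only the medium changes; the reaction energies stay electronic and at B3LYP-D3(BJ)/def2-SVP; the four numbers rest on the structures optimised in the gas phase; right-hand side less left-hand side, taken between the separate, relaxed molecules of the two sides: that is either member's reaction energy; lower means more negative or less positive, and a lower member is named only where the two differ by more than 1.0 kcal/mol. The trifluoromethyl member's reaction energy in the gas phase amounts to 15.6 kcal/mol, the methyl member's to 14.6 kcal/mol: a difference of 1.0 kcal/mol, too close to call. Taken in a conductor-like polarizable continuum model of toluene, the reaction energy is 14.7 kcal/mol in the trifluoromethyl member's case and 13.3 kcal/mol in the methyl member's: a difference of 1.4 kcal/mol, and the methyl member lies lower. The methyl member's reaction energy less the trifluoromethyl member's equals the energy of an exchange on paper, in which the methyl member's reaction runs forwards and the trifluoromethyl member's backwards. As the medium changes, the trifluoromethyl member's reaction energy shifts by -0.9 kcal/mol, the methyl member's by -1.3 kcal/mol; the difference was -1.0 kcal/mol and becomes -1.4 kcal/mol: a change of 0.4 kcal/mol. From 57 reactions of this class 75 pairs were formed and counted: 0.1 kcal/mol is the median size of a difference's change, 0.9 kcal/mol that of a reaction energy's shift; in eight pairs out of ten the change is 0.3 kcal/mol or less; 55 pairs can be ranked in the gas phase, and in the conductor-like model of toluene the ranking is unchanged in 54, reversed in none and lost, as too close, in 1; the pairs counted for the class include this pair. For one more pair from the class, the difference in the conductor-like model of toluene can be put equal to the one in the gas phase, a rule that is off by 0.3 kcal/mol or less eight times out of ten; in 54 of the 55 ranked pairs the lower member stays the same; for a single reaction energy the median shift is 0.9 kcal/mol: at least twice a difference's 0.1 kcal/mol; the counts compare one setting with the other and give no verdict on the continuum model. Carried over unchanged, this pair's difference would be off by 0.4 kcal/mol, outside the 0.3 kcal/mol allowed; no ranking can be given in the gas phase; in the conductor-like model of toluene the methyl member is the lower.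

How often such an estimate holds was counted on some computed cases of the class; for further cases it may hold less often.

B3LYP-D3(BJ)/def2-SVP puts the gas-phase reaction energies too high: on the same geometries ωB97M-V/def2-TZVP gives +9.2 kcal/mol for the trifluoromethyl member and +8.7 kcal/mol for the methyl member.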